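At what point of its path does the saddle point of `CC(=O)[CH:9]=[N+:4]=[N-:8].CCO[C:1](C)=[CH2:2]>>CCO[C@@:1]1(C)[C@@H:9](C(C)=O)[N:4]=[N:8][CH2:2]1` lie, and where does that place the step among the steps of its class?

Two bonds form: C9-C1 and N8-C2. None of the drawn bonds breaks outright. C9-N4 drops to a single bond, and C1-C2 drops to a single bond. As drawn, from left to right, this step is a 1,3-dipolar cycloaddition of a diazo compound to an alkene.

The diazo compound `CC(=O)[CH:9]=[N+:4]=[N-:8]` is diazoacetone. Its chain runs from a methyl group through a carbonyl carbon to C9, and that makes C9 the carbon of an acetyl group's neighbour position: C9 carries the acetyl group, one hydrogen and the diazo group. Within the diazo group, N4 is the middle nitrogen and N8 the end nitrogen. As drawn, N4 has a formal positive charge and N8 a formal negative charge.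

The alkene `[CH2:2]=[C:1](C)OCC` is the partner of the diazo compound. Its double bond joins C1 and C2. C1 carries an ethoxy group, bound through oxygen, and a methyl group, and it has no hydrogen. C2 is a methylene end with two hydrogens and no other group.

The product `CCO[C@:1]1(C)[CH2:2][N:8]=[N:4][C@@H:9]1C(C)=O` contains a five-membered ring of three carbons and two nitrogens. Going round the ring, C9 is bonded to N4, N4 to N8, N8 to C2, C2 to C1, and C1 back to C9. The drawing has a double bond between the two nitrogens on both sides of the arrow, and the formal charges are gone in the product. C9 still carries its acetyl group and its hydrogen, and C1 still carries its ethoxy and methyl groups. These two substituted carbons are ring neighbours, and the methylene carbon C2 stands between C1 and N8. C1 and C9 are both stereocentres, each with four different groups, and the drawing fixes the configuration at each.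

At the saddle point the reacting atoms C9, N4, N8, C2 and C1 form a ring of five atoms, and the carbonyl of the acetyl group is s-trans to the reacting C9-N4 double bond.

Energies are electronic, at B3LYP-D3(BJ)/def2-SVP in the gas phase, counted from the complex of the two partners; how far a bond has come means the share made of its change in Wiberg bond order between the path's two ends. 26.2 kcal/mol is the barrier, -12.8 kcal/mol the reaction energy. The saddle point in numbers: C9-C1 2.31 Å (bond order 0.31) and N8-C2 2.07 Å (bond order 0.43). On the mean the two forming bonds have come 38% of their way at the saddle point; the 657 steps of its class computed alike show a median of 34%, eight of ten between 27% and 39%: this step lies at the upper edge of that span, within a point of its end. These steps split at their median reaction energy, -23.3 kcal/mol: the more downhill half has its saddle points at a median of 32%, the other half at 37%: in this class the bonds have come less far at the saddle points of the more downhill steps; this step is of the less downhill half. The 87 classes computed alike, cut in three by their median reaction energies: in the most downhill third (-107.9 kcal/mol to -31.5 kcal/mol) the classes' saddle points lie at a median of 27%, in the middle third at 39%, in the third at the uphill end (-9.5 kcal/mol to +39.7 kcal/mol) at 51%; this step's class, at -23.3 kcal/mol, is of the middle third; for related steps textbooks know this direction, the more downhill the earlier the saddle point, as the Hammond postulate. A next step of this step's class has 7 points to allow for around the class's median: eight of ten or more of its steps keep within that; less far the more downhill that next step is. For steps of this kind the more reliable ωB97M-V/def2-TZVP puts the reaction energy about 8 kcal/mol lower than B3LYP-D3(BJ)/def2-SVP does, which would make it about -21 kcal/mol for this step. At ωB97M-V/def2-TZVP the median reaction energy for this step's class would be about -31 kcal/mol in place of -23.3 kcal/mol.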